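How far can a forecast get with this step from the drawing alone?

Let us begin with what the forecaster could see: the structures on both sides, the bonds that change, the level of theory, the medium and the question asked. It could see no energy, no length and no charge from the calculation. Start where it started, with the drawing: `Fc1cc(F)cc([C:6]([CH:3]=[C:8]=[O:4])=[O:10])c1.C[C:1]#[C:9]C>>C[c:1]1[o:10][c:6](-c2cc(F)cc(F)c2)[cH:3][c:8](=[O:4])[c:9]1C`.

The step drawn here, read from left to right, is a [4+2] cycloaddition of an alpha-oxoketene with an alkyne to a 4H-pyran-4-one.

Partner A is `[O:4]=[C:8]=[CH:3][C:6](=[O:10])c1cc(F)cc(F)c1`, which bears C3, O4, C6, C8 and O10, and partner B is `C[C:1]#[C:9]C`, which bears C1 and C9.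

Read partner A along its chain. O10 is the ketone oxygen on C6, C6 also bears the difluorophenyl ring, C3 links C6 to the ketene carbon C8, and O4 is the ketene oxygen on C8. Partner B is an alkyne with a methyl group on each of C1 and C9. Two bonds form, O10-C1 and C8-C9. In the same step O10-C6 drops to a single bond, C6-C3 rises to a double bond, C3-C8 drops to a single bond and C1-C9 drops to a double bond. The product carries a six-membered ring with one oxygen in it.

The forecaster judged the ketene carbon C8 the most electrophilic site of partner A, and it judged the alkyne carbons mildly nucleophilic. It expected the bond at C8 to run well ahead of the one at O10. The forecaster thought the oxygen a weak nucleophile toward an alkyne carbon, and it reasoned that this end would engage only once charge had drifted toward C1. It therefore expected C8-C9 to be the shorter of the two distances at the saddle point, and it expected O10-C1 to remain well stretched. The forecaster reasoned that the alkyne must bend on its way into the ring, and it thought the lack of any activating substituent on partner B should add to the barrier. The forecaster expected a strongly downhill step, and it reasoned that such a step should have its transition state early, with the ring still far from formed.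

What does the calculation make of all this? The path runs in one stage, and its saddle point has a single imaginary frequency of 313i cm-1.

Take the carbon-carbon bond to begin with. The optimised structure has C8-C9 measuring 1.87 Å at the transition state. The forecast of 2.12 Å for C8-C9 is 0.25 Å longer than the calculated value.

The carbon-oxygen bond is the next distance to look at. Here the saddle point shows O10-C1 measuring 2.40 Å. The forecast of 2.65 Å for O10-C1 is 0.25 Å longer than the calculated value. For scale, the path ends in the product, with C8-C9 measuring 1.48 Å at the product end of the path and O10-C1 measuring 1.37 Å.

A second measure helps here. By bond order is meant the Wiberg bond order in the IAO basis, by charge the IAO charge, at B3LYP-D3(BJ)/def2-SVP. The transition state has a bond order of 0.47 for C8-C9 at the transition state and a bond order of 0.10 for O10-C1. Inside partner A it has a bond order of 1.60 for O10-C6, a bond order of 1.22 for C6-C3 and a bond order of 1.40 for C3-C8. As for progress, C8-C9 has covered 45% of the way to its product bond order, and O10-C1 has covered 9% of the way to its product bond order. The two forming bonds have made 27% of their change in bond order on average. The blind forecast that the transition state would be early holds: the saddle point is early.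

Then the flow of charge between the partners, starting from the frontier orbitals. The calculation gives the HOMO of partner B at -6.8 eV at B3LYP-D3(BJ)/def2-SVP and the LUMO of partner A at -2.2 eV at B3LYP-D3(BJ)/def2-SVP. The gap from the HOMO of partner B to the LUMO of partner A at B3LYP-D3(BJ)/def2-SVP, 4.5 eV, is smaller than the gap from the HOMO of partner A to the LUMO of partner B at B3LYP-D3(BJ)/def2-SVP, 8.8 eV. Partner B has given up 0.33 e of charge at the transition state, and partner A has taken up 0.33 e of charge at the transition state.

Energies come last. Barriers are counted from the separated molecules; unless something else is named they are given in electronic energy, in the gas phase, at M06-2X/def2-TZVP//B3LYP-D3(BJ)/def2-SVP. The step as a whole comes to a reaction energy of -55.2 kcal/mol in electronic energy between the separate, relaxed molecules of the two sides at M06-2X/def2-TZVP//B3LYP-D3(BJ)/def2-SVP in the gas phase.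

The height of the saddle point can be split between the two partners. The 25.1 kcal/mol of electronic energy to distort partner A, the 12.5 kcal/mol of electronic energy to distort partner B and the electronic interaction energy of -25.0 kcal/mol between them add up to the barrier of 12.6 kcal/mol in electronic energy above the separated molecules at B3LYP-D3(BJ)/def2-SVP in the gas phase.

Then the medium. Going from the gas phase to the SMD (solvation model based on density) continuum model of toluene at B3LYP-D3(BJ)/def2-SVP, in electronic energy, raises the barrier, counted from the separated molecules, by 1.2 kcal/mol. Going from the gas phase to the SMD (solvation model based on density) continuum model of acetonitrile at B3LYP-D3(BJ)/def2-SVP, in electronic energy, raises the barrier, counted from the separated molecules, by 2.0 kcal/mol.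

What remains is the barrier itself, method by method. The barrier in electronic energy above the separated molecules in the gas phase, always with the saddle point and the minima on both sides as optimised at B3LYP-D3(BJ)/def2-SVP, comes to 12.6 kcal/mol at B3LYP-D3(BJ)/def2-SVP, 19.3 kcal/mol at M06-2X/6-311+G(d,p), 17.6 kcal/mol at ωB97X-D/def2-SVP, 20.8 kcal/mol at ωB97X-D/def2-TZVP and 21.1 kcal/mol at M06-2X/def2-TZVP. The blind forecast of 24.0 kcal/mol for the barrier in electronic energy above the separated molecules at M06-2X/def2-TZVP//B3LYP-D3(BJ)/def2-SVP in the gas phase lies 2.9 kcal/mol over the calculated value.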